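Two computed paths for one reaction, closing the same ring from the same two molecules: how high is each barrier, and what in the two transition states goes with the gap?

I start with the structures. One reactant is `N[N:5]=[C:8]=O`. The other is `N[CH:6]=[O:9]`. In the one, an amino group sits on N5, and N5 is doubly bonded to C8, which carries a further oxygen. In the other, C6 carries an amino group and a hydrogen and is doubly bonded to O9.

Now I write the whole change for path 2: `N[N:5]=[C:8]=O.N[CH:6]=[O:9]>>N[N:5]1[C:8](=O)[O:9][C@H:6]1N`. I read it bond by bond. N5-C6 forms. C8-O9 forms. C6-O9 drops to a single bond. N5-C8 drops to a single bond. The product is a ring of four atoms, with the carbonyl oxygen on C8 left outside it.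

Path 1 next: `N[N:5]=[C:8]=O.N[CH:6]=[O:9]>>N[N:5]1[C:8](=O)[O:9][CH:6]1N`. I go through the same list and find the same four bonds, changed in the same way. The two paths are one and the same reaction, and their drawings differ only in a stereo mark on the product. Path 2 ends at `N[C@@H:6]1[O:9][C:8](=O)[N:5]1N`, with the configuration at C6 marked. Path 1 ends at `N[CH:6]1[O:9][C:8](=O)[N:5]1N`, with C6 unmarked. The reaction gives both enantiomers, and any gap between the numbers of the two paths comes only from the shapes of the structures computed, not from the hand or stereo mark drawn. I keep the two names, path 1 and path 2, and move on.

My questions are these. How long are the two new bonds at each saddle point? Which of them has come further? How high is each barrier?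

In both paths the reacting atoms form a ring of four atoms at the transition state. I take the geometry of path 2. The optimised saddle point has 2.31 Å for N5-C6 and 1.59 Å for C8-O9 at the transition state of path 2. For path 1 I find 2.24 Å for N5-C6 and 1.64 Å for C8-O9 at the transition state of path 1.

Before I speak of progress I fix my terms: charges are IAO charges and bond orders are Wiberg bond orders in the IAO basis, at B3LYP-D3(BJ)/def2-SVP. On path 2, at the transition state of path 2, N5-C6 is less advanced than C8-O9. On path 1, at the transition state of path 1, N5-C6 is less advanced than C8-O9. As for the place along the way, the transition state is early in both paths.

Now I need energies, and I fix the convention once: what follows is electronic energy at ωB97M-V/def2-TZVP on geometries from B3LYP-D3(BJ)/def2-SVP in the gas phase wherever nothing else is named, with each barrier counted from the complex of the two partners. The calculation finds that from path 1 to path 2 the barrier in electronic energy above the complex of the two partners at ωB97M-V/def2-TZVP//B3LYP-D3(BJ)/def2-SVP in the gas phase goes down by 1.5 kcal/mol, from 20.8 kcal/mol to 19.3 kcal/mol. The verdict comes with it: path 2 is favoured over path 1, of the paths computed, but this only ranks the shapes computed for one reaction and is not a choice between products.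

What about the far end of each path? There, the reaction energy in electronic energy between the minima at the two ends of the path at ωB97M-V/def2-TZVP//B3LYP-D3(BJ)/def2-SVP in the gas phase on path 2, -8.0 kcal/mol, is lower than that on path 1, -5.0 kcal/mol.

Then the charges, atom by atom. To begin, the two paths are about the same in the charge on C6 and the charge on N5, all at the transition state. That leaves the other pair of reacting atoms. For the oxygen, the charge on O9 at the transition state of path 2, -0.35 e, is more positive than that at the transition state of path 1, -0.39 e. For the carbon it bonds to, the charge on C8 at the transition state of path 2, 0.48 e, is more negative than that at the transition state of path 1, 0.51 e.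

I set the lengths of the two saddle points side by side. For one new bond, C8-O9 at the transition state of path 2, 1.59 Å, is shorter than that bond at the transition state of path 1, 1.64 Å.

And the other new bond, N5-C6?

In this pair the lower barrier in electronic energy above the complex of the two partners at ωB97M-V/def2-TZVP//B3LYP-D3(BJ)/def2-SVP in the gas phase goes with the longer N5-C6 distance at the transition state.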